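The forecaster reasoned that the empty p orbital on boron would drive this step. The drawing it had in front of it is this: `F[B:3](F)[CH2:6]/[CH:9]=[CH:7]/C1CC1>>F[B:3](F)[C@H:7](C1CC1)[CH:9]=[CH2:6]`. The step drawn here, read from left to right, is a 1,3-borotropic shift of an allylboron compound.

What can be read off before any calculation? On the left of the arrow, B3 carries two fluorine atoms and is bonded to C6, a methylene end. C6 is joined to C9, and C9 is double-bonded to C7, which bears the cyclopropyl group. On the right of the arrow, B3 is bonded to C7, and C9 and C6 make up a vinyl group. B3-C7 forms and B3-C6 breaks in the same step. C9-C7 drops to a single bond and C6-C9 rises to a double bond.

How would that migration go? The forecaster expected the empty orbital to lean over the alkene and bond to C7 while B3-C6 stretched. It pictured a compact arrangement with B3 bridging C6 and C7. What would set the height of the barrier? The forecaster thought the two fluorine atoms would donate lone-pair density into the empty orbital. It reasoned that this would make boron a poorer partner for the alkene and would raise the barrier. The forecaster argued that the step should also be uphill. It reasoned that an internal alkene conjugated with the cyclopropyl ring and boron on a primary carbon would give way to a terminal vinyl group and boron on a secondary carbon. Partial cationic character at C7 should offset some of that loss with help from the cyclopropyl ring. The forecaster inferred its figure for the barrier from these two features. The forecaster expected the forming B3-C7 bond to be somewhat shorter than the breaking B3-C6 bond. It reasoned that an endergonic step should have its transition state displaced toward the product. The forecaster concluded that the transition state would be late rather than symmetric.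

Each of these claims needs a number, and every number needs a convention: here the level is ωB97M-V/def2-TZVP//B3LYP-D3(BJ)/def2-SVP in the gas phase, energies are told in free energy (harmonic, 1 atm) and a barrier is measured from the reactant at its lowest located minimum, save where something else is named. Does anything stop along the way? The path runs in one stage. How do the two ends of the path compare? The calculation finds a 4.0 kcal/mol reaction energy at ωB97M-V/def2-TZVP//B3LYP-D3(BJ)/def2-SVP in the gas phase, in free energy (harmonic, 1 atm), between the reactant and the product, each at its lowest located minimum. And how high is the pass between them? The climb comes out as a 34.1 kcal/mol barrier at ωB97M-V/def2-TZVP//B3LYP-D3(BJ)/def2-SVP in the gas phase, in free energy (harmonic, 1 atm), above the reactant at its lowest located minimum. The blind forecast of 25.0 kcal/mol for the barrier in free energy (harmonic, 1 atm) above the reactant at its lowest located minimum at ωB97M-V/def2-TZVP//B3LYP-D3(BJ)/def2-SVP in the gas phase proved 9.1 kcal/mol too low.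

What do the distances say? Take the bond that goes. The path opens with B3-C6 at 1.57 Å at the reactant end of the path, and the saddle point has B3-C6 at 1.86 Å at the transition state. The forecast of 2.15 Å for B3-C6 proved 0.29 Å too long. Now the bond that comes. The path closes with B3-C7 at 1.57 Å at the product end of the path, and the optimised saddle point has B3-C7 at 1.79 Å at the transition state. The forecast of 2.05 Å for B3-C7 proved 0.26 Å too long.

How much bonding does each of these contacts carry? The bond orders are of Wiberg's kind, in the IAO basis and the charges are IAO charges, at B3LYP-D3(BJ)/def2-SVP. The two bonds to boron show a bond order of 0.55 for B3-C7 at the transition state and a bond order of 0.51 for B3-C6. Between the carbons stand a bond order of 1.31 for C6-C9 and a bond order of 1.23 for C9-C7. Where does the charge sit? Boron has a charge of 0.74 e on B3 at the reactant end of the path beside a charge of 0.66 e on B3 at the transition state, and its old partner has a charge of -0.44 e on C6 at the reactant end of the path beside a charge of -0.36 e on C6 at the transition state.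

How far along the path, then, is the saddle point? B3-C7 has made 58% of its change in bond order, and B3-C6 has made 48% of its change in bond order. The two forming and breaking bonds have made 53% of their change in bond order on average, with a synchronicity of 0.91 at the transition state. The blind forecast that the transition state would be late does not hold: the saddle point is central.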